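`CC(C)(C)[N+:4](=[CH2:2])[O-:7].FC(F)(F)[C:1]#[CH:5]`

A tert-butyl group sits on N4 of `CC(C)(C)[N+:4](=[CH2:2])[O-:7]`, and N4 stands between the two reacting atoms of this molecule, the methylene end C2 and the oxygen O7. N4 carries a formal positive charge and O7 a formal negative one. In `FC(F)(F)[C:1]#[CH:5]` a trifluoromethyl group sits on C1 and a single hydrogen on C5, the two ends of the triple bond.

The whole reaction as drawn is `CC(C)(C)[N+:4](=[CH2:2])[O-:7].FC(F)(F)[C:1]#[CH:5]>>CC(C)(C)[N:4]1[CH2:2][CH:5]=[C:1](C(F)(F)F)[O:7]1`. As drawn, from left to right, this step is a 1,3-dipolar cycloaddition of a nitrone to an alkyne.

Which new bonds join the two molecules? Two bonds form: C2-C5 links the methylene end to the carbon that bears the hydrogen, and O7-C1 links the oxygen to the carbon that bears the trifluoromethyl group.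

Which drawn bonds change? C2-N4 drops to a single bond, and C5-C1 drops from a triple to a double bond.

What does the product look like? In `CC(C)(C)[N:4]1[CH2:2][CH:5]=[C:1](C(F)(F)F)[O:7]1` a ring of five atoms is drawn, with N4 and O7 as neighbours in it, and neither atom has a formal charge.

Nothing was optimised in a solvent model: the gas-phase geometries are kept, and the energy in such a model is computed on them as they are; each barrier stands above the separated molecules; one level serves throughout, B3LYP-D3(BJ)/def2-SVP, and the energies are electronic.

For this step the calculation gives a barrier of 2.9 kcal/mol in the gas phase and of 4.0 kcal/mol in a conductor-like polarizable continuum model of toluene; the shift with the change of medium is +1.1 kcal/mol.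

Taking the 474 counted steps of the class together, the shifts centre on a median of +2.1 kcal/mol, with eight of ten inside +1.3 kcal/mol to +2.7 kcal/mol; this step, itself counted, lies below that span.

If a further step of this class is in question, the estimate of the barrier in the conductor-like model of toluene is the value in the gas phase plus 2.1 kcal/mol; that estimate has a margin of 0.8 kcal/mol, the span's greatest distance from the median; what the margin covers is the shift's spread among the counted steps, not a model's error.

On the present step 2.9 kcal/mol plus 2.1 kcal/mol comes out at 5.0 kcal/mol, and the calculation in the conductor-like model of toluene has 4.0 kcal/mol, a distance of 1.0 kcal/mol, outside the margin; had nothing been added, 1.1 kcal/mol would lie between the two.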